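Student: Which bonds are made and broken in this step, and what becomes of its barrier?

Tutor: Take the bonds in `COC(=O)[C:9]1=[CH:1][C@H:4]2C[C@@H](C(F)(F)C(F)(F)F)[C@@H:2]1[O:7][C:3]2=O>>COC(=O)[C:9]1=[CH:2][C@H](C(F)(F)C(F)(F)F)C[CH:4]=[CH:1]1.O=[C:3]=[O:7]`: C4-C3 and C2-O7 break, and no new bond joins two atoms that were apart. The step drawn here, read from left to right, is a retro-Diels-Alder loss of carbon dioxide from the bicyclic adduct of a 2-pyrone and an alkene. The reactant holds a six-membered carbon ring with a double bond between C9 and C1. C2 and C4 are the two bridgehead carbons of that ring, each with one hydrogen, and a two-atom bridge spans them: O7 on C2 and the carbonyl carbon C3 on C4. C3 carries a second oxygen as its carbonyl oxygen. C9 bears the methyl ester group and is bonded to C2, while C1 carries one hydrogen and is bonded to C4. The other two ring atoms are a methylene group on C4 and a carbon on C2 that bears the pentafluoroethyl group. The products are a six-membered carbon ring with two double bonds and carbon dioxide, which is made of C3, O7 and the carbonyl oxygen. In carbon dioxide, O7-C3 rises to a double bond. In the ring, C4-C1 rises to a double bond, C9-C2 rises to a double bond, and C1-C9 drops to a single bond. Barriers are told in electronic energy, at B3LYP-D3(BJ)/def2-SVP; a barrier is counted from the reactant at its lowest located minimum; the structures are the gas-phase ones throughout, and a solvent model is laid on them in single-point calculations. In the gas phase this step's barrier is 33.3 kcal/mol; in a conductor-like polarizable continuum model of acetonitrile it is 33.4 kcal/mol, and the shift is +0.1 kcal/mol. Across the 400 steps counted in this class, the same change of medium shifts the barrier by -1.8 kcal/mol in the median, and by -2.4 kcal/mol to -0.8 kcal/mol in eight of ten; this step, itself counted, lies above that span. Where a further step of this class comes in, the class's rule gives that step's barrier in the conductor-like model of acetonitrile as the one in the gas phase less 1.8 kcal/mol, plus or minus 1.0 kcal/mol, the span's greatest distance from the median; the margin is as wide as the shift scatters in the class and says nothing of a model's accuracy; more than half of the median shift is margin here (1.0 kcal/mol of 1.8 kcal/mol): the direction carries to a further step, the size much less so. Taking this step as the case, 33.3 kcal/mol less 1.8 kcal/mol is 31.5 kcal/mol, while the conductor-like model of acetonitrile gives 33.4 kcal/mol, so that 1.9 kcal/mol lies between the two, outside the margin; without the 1.8 kcal/mol of the rule the gap is 0.1 kcal/mol, the smaller of the two: here the 1.8 kcal/mol takes the estimate further off.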